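`CC(=O)c1ccc([C:1](=[O:8])[SiH3:3])cc1>>CC(=O)c1ccc([C:1][O:8][SiH3:3])cc1`

`CC(C)(C)[C:1](=[O:8])[SiH3:3]>>CC(C)(C)[C:1][O:8][SiH3:3]`

Read from left to right, both reactions drawn here are of one class: each is a 1,2-shift of silicon from carbon to oxygen in an acylsilane.

One group separates the two structures: the substituent on C1, which is a 4-acetylphenyl group in the 4-acetylphenyl member and a tert-butyl group in the tert-butyl member. In each reactant C1 is the carbonyl carbon, doubly bonded to O8 and singly bonded to Si3, a silicon atom that carries three hydrogens. In the 4-acetylphenyl member C1 is attached to a benzene ring, and an acetyl group occupies the ring position para to that attachment. This molecule therefore holds a second carbonyl group, which the drawing leaves unchanged. In the tert-butyl member C1 is attached to a quaternary carbon bearing three methyl groups. In both reactions the Si3-O8 bond forms, the Si3-C1 bond breaks, and C1-O8 drops to a single bond. The varied group is bonded directly to C1, an atom that loses its bond to Si3. Each product is a siloxycarbene: C1 has two bonds, one to the varied group and one to O8, and O8 links C1 to Si3.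

Both levels use one set of geometries, optimised at B3LYP-D3(BJ)/def2-SVP; either member's barrier starts from the reactant at its lowest located minimum; the barriers are given in electronic energy, in the gas phase; gaps of 1.0 kcal/mol or less are left uncalled.

At B3LYP-D3(BJ)/def2-SVP the barrier is 35.7 kcal/mol for the 4-acetylphenyl member and 37.7 kcal/mol for the tert-butyl member: the two lie 2.0 kcal/mol apart, and the 4-acetylphenyl member has the lower barrier.

At ωB97M-V/def2-TZVP one finds a barrier of 29.0 kcal/mol for the 4-acetylphenyl member and of 30.2 kcal/mol for the tert-butyl member; the gap is 1.2 kcal/mol, and the lower barrier is the 4-acetylphenyl member's.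

Between B3LYP-D3(BJ)/def2-SVP and ωB97M-V/def2-TZVP the two barriers move by -6.7 kcal/mol (the 4-acetylphenyl member) and -7.5 kcal/mol (the tert-butyl member); the tert-butyl member's barrier less the 4-acetylphenyl member's makes a gap of +2.0 kcal/mol before the change and of +1.2 kcal/mol after, a move of 0.8 kcal/mol.

With 98 pairs of 80 reactions of this class counted, the median size of a barrier's move is 6.8 kcal/mol, that of a gap's move 0.5 kcal/mol; 1.0 kcal/mol or less is the move of eight gaps in ten; where the gap is called at B3LYP-D3(BJ)/def2-SVP, in 60 pairs, the order holds at ωB97M-V/def2-TZVP in 54, turns in none and is too close to call in 6; this pair is among those counted.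

As for a further pair of this class, the gap at B3LYP-D3(BJ)/def2-SVP carries over to ωB97M-V/def2-TZVP as it is, within 1.0 kcal/mol in eight cases of ten; the barriers themselves move at least twice as far: 6.8 kcal/mol in the median against 0.5 kcal/mol; the 1.0 kcal/mol comes from the spread of the gaps' moves and says nothing of the error of either level.

The gap of this pair moves by 0.8 kcal/mol, which lies within the 1.0 kcal/mol that covers eight cases of ten; the 4-acetylphenyl member has the lower barrier at B3LYP-D3(BJ)/def2-SVP and at ωB97M-V/def2-TZVP alike: the order holds.

How often such an estimate holds was counted on some computed cases of the class; for further cases it may hold less often.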